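`CC(=O)OC[CH2:9][C:8](=O)[CH:6]=[N+:4]=[N-:1]>>CC(=O)OC[CH2:9][CH:6]=[C:8]=O.[N:4]#[N:1]`

`Cl[CH2:9][C:8]([CH:6]=[N+:4]=[N-:1])=[O:2]>>[N:1]#[N:4].Cl[CH2:9][CH:6]=[C:8]=[O:2]`

The pair shown is made of two reactions of a single class: each time, from left to right as drawn, a Wolff rearrangement.

The single change between the two is the group on C9: a chlorine atom in the chloro member, an acetoxymethyl group in the acetoxymethyl member. The left-hand side of each reaction is one molecule, a diazo ketone, with C9 bonded to the carbonyl carbon C8, and C8 bonded to C6, which carries the diazo unit through N4 and N1. The right-hand side is two molecules, a ketene and dinitrogen. In the ketene, C6 is doubly bonded to C8 and carries C9; the dinitrogen is N4 and N1 alone. New on the right is the C9-C6 bond. C8-C6 rises to a double bond, and N4-N1 is drawn as a triple bond. Gone are C9-C8 and C6-N4. The changed group stands on C9 on both sides, directly on an atom whose bonds change: on the left C9 is bonded to C8, on the right to C6. In the chloro member the chlorine itself is bonded to C9. In the acetoxymethyl member a methylene carbon is bonded to C9, and the ester oxygen and acetyl unit of the group lie further off from the reacting atoms.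

Either member's reaction energy is a difference between the separate, relaxed molecules of the two sides: right-hand side less left-hand side; the four reaction energies are electronic energies, computed at B3LYP-D3(BJ)/def2-SVP; two reaction energies within 1.0 kcal/mol of each other are too close to call; otherwise the more negative one is named as the lower; the four numbers rest on the structures optimised in the gas phase.

The reaction energies in the gas phase are -22.2 kcal/mol (the acetoxymethyl member) and -22.8 kcal/mol (the chloro member); with a difference of 0.6 kcal/mol no lower member is named.

In a conductor-like polarizable continuum model of acetonitrile the reaction energy of the acetoxymethyl member is -19.4 kcal/mol and that of the chloro member -21.7 kcal/mol; the difference comes to 2.3 kcal/mol, and the lower value belongs to the chloro member.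

Subtracting the acetoxymethyl member's reaction energy from the chloro member's gives the energy of a formal exchange: the chloro member's reaction forwards, the acetoxymethyl member's backwards.

The step from the gas phase to the conductor-like model of acetonitrile changes the reaction energy of the acetoxymethyl member by +2.8 kcal/mol and that of the chloro member by +1.1 kcal/mol; the difference reads -0.6 kcal/mol in the gas phase and -2.3 kcal/mol in the conductor-like model of acetonitrile and so changes by 1.7 kcal/mol.

For 135 counted pairs from 108 reactions of the class, a pair's difference changes by a median of 0.6 kcal/mol, against 2.5 kcal/mol for a reaction energy alone, both as sizes; in eight pairs out of ten the change is 1.0 kcal/mol or less; for the 63 pairs that can be ranked in the gas phase, the ranking in the conductor-like model of acetonitrile is the same in 50, reversed in none and too close to call in 13; the pairs counted for the class include this pair.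

For a pair of the class that was not counted, carry the difference in the gas phase over unchanged; eight times out of ten the difference in the conductor-like model of acetonitrile lies within 1.0 kcal/mol of that; of the 63 ranked pairs the ranking survives in 50; single reaction energies are shifted at least twice as much, 2.5 kcal/mol against 0.6 kcal/mol in the median; what is measured is the change of medium, not the error of the continuum model.

For this pair the rule is off by 1.7 kcal/mol, a miss outside the 1.0 kcal/mol that covers eight pairs in ten; the call is too close in the gas phase; in the conductor-like model of acetonitrile the lower reaction energy belongs to the chloro member.

How often such an estimate holds was counted on some computed cases of the class; for further cases it may hold less often.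

With the geometries unchanged, a better level, ωB97M-V/def2-TZVP, gives gas-phase reaction energies of -34.0 kcal/mol for the acetoxymethyl member and -34.3 kcal/mol for the chloro member.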